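Which groups sit on the reacting atoms in `C[C:4]#[C:6]C.Brc1ccc([S:5][OH:1])cc1>>C/[CH:4]=[C:6](\C)[S@:5](c1ccc(Br)cc1)=[O:1]`?

As drawn, from left to right, this step is a syn addition of a sulfenic acid to an alkyne over five centres, giving the vinyl sulfoxide.

Each carbon of the alkyne `C[C:4]#[C:6]C`, C4 and C6, bears one methyl group beyond its triple bond. In the acid `[OH:1][S:5]c1ccc(Br)cc1`, S5 carries O1 and a benzene ring with bromine at the position opposite S5, and O1 carries H1.

Which bonds change between the named atoms? H1 passes from O1 to C4: O1-H1 breaks and C4-H1 forms. C6-S5 forms as well, and joins the sulfur to the other alkyne carbon. C4-C6 is drawn triple in the alkyne and double in the product.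

What stands at the reacting atoms in the product `C/[CH:4]=[C:6](\C)[S@@:5](=[O:1])c1ccc(Br)cc1`? C4 bears a methyl group and the former H1, and C6 bears a methyl group and S5. The sulfur-oxygen bond, single in the acid, is drawn double, and S5 is drawn with a defined configuration.

The zero of every barrier is the separated molecules; nothing was optimised in a solvent model: the gas-phase geometries are kept, and the energy in such a model is computed on them as they are; the barriers told here are electronic energies, all at B3LYP-D3(BJ)/def2-SVP.

The barrier of this step is 9.9 kcal/mol in the gas phase, 11.6 kcal/mol in a conductor-like polarizable continuum model of toluene; that makes a shift of +1.7 kcal/mol.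

With 338 steps of this class counted, the median shift of the barrier is +1.8 kcal/mol; eight of ten lie between +1.4 kcal/mol and +2.1 kcal/mol; this step belongs to those counted and lies within that span.

When a further step of the class is taken up, the class's rule gives that step's barrier in the conductor-like model of toluene as the one in the gas phase plus 1.8 kcal/mol, plus or minus 0.4 kcal/mol, the farthest that the span runs from its median; no error of a continuum model is in that margin, only the spread of the shift.

On the present step 9.9 kcal/mol plus 1.8 kcal/mol comes out at 11.7 kcal/mol, and the calculation in the conductor-like model of toluene has 11.6 kcal/mol, and that leaves 0.1 kcal/mol, inside the margin; had nothing been added, 1.7 kcal/mol would lie between the two.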